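`CC[C:4]#[N+:7][N-:5]C.CO[C:2]#[CH:9]`

An ethyl group sits on C4 and a methyl group on N5 in `CC[C:4]#[N+:7][N-:5]C`; a methoxy group sits on C2 in `CO[C:2]#[CH:9]`, and C9, at the other end of that triple bond, carries one hydrogen. The reaction as drawn is `CC[C:4]#[N+:7][N-:5]C.CO[C:2]#[CH:9]>>CC[c:4]1[n:7][n:5](C)[c:2](OC)[cH:9]1`. As drawn, from left to right, this step is a 1,3-dipolar cycloaddition of a nitrile imine to an alkyne.

In the nitrile imine, the reacting atoms are a chain of three: C4, N7 and N5. C4 is triply bonded to N7, N7 bears a formal positive charge, and N5 bears a formal negative charge. C4 and N5 are the two ends of this chain, and N7 stands between them with no substituent of its own. The methylene carbon of the ethyl group is the neighbour of C4, and the methyl carbon is the neighbour of N5. The partner, methoxyacetylene, offers two carbons, C2 and C9. The oxygen of the methoxy group is bonded directly to C2, and C9 has a hydrogen as its one substituent.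

Two bonds form in this step. C4-C9 is a new bond, joining the ethyl-bearing carbon to the hydrogen-bearing carbon of the partner. N5-C2 is the other new bond, joining the methyl-bearing nitrogen to the methoxy-bearing carbon. Neither C4-N7 nor C9-C2 remains a triple bond in the product. That product is a pyrazole, a five-membered ring of three carbons and two adjacent nitrogens, and its drawing carries no formal charges. In the ring, C4 bears the ethyl group, N5 the methyl group, C2 the methoxy group and C9 its hydrogen, and N7 stands as a bare ring nitrogen.

Gas phase, electronic energies, barriers from the separated molecules; the geometries come from B3LYP-D3(BJ)/def2-SVP. 9.6 kcal/mol at B3LYP/def2-SVP, 3.6 kcal/mol at B3LYP-D3(BJ)/def2-SVP: this step's barrier moves by -6.0 kcal/mol between the two. In its class, 103 steps computed alike, the same change comes to -5.8 kcal/mol in the median and to between -7.5 kcal/mol and -4.8 kcal/mol in eight of ten: this step lies inside that span. For a next step of this class computed alike: add the class's median to the barrier at B3LYP/def2-SVP and allow for 1.7 kcal/mol: in eight of ten or more of these steps the sum lay that near the barrier at B3LYP-D3(BJ)/def2-SVP. For this step too the sum came within the allowance: 3.8 kcal/mol, 0.2 kcal/mol from its barrier at B3LYP-D3(BJ)/def2-SVP; with nothing added the two barriers lie 6.0 kcal/mol apart; this step is one of the 103 steps counted.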